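Look at the five-membered ring in `C[c:1]1[n:7][n:4][n:5](-c2ccc(Cl)cc2)[n:9]1`. A methyl group stands on C1 and a para-chlorophenyl group stands on N5. N9 lies between those two substituted atoms, and N7 and N4 make up the other side of the ring, with N7 next to C1 and N4 next to N5. The whole step is drawn as `C[c:1]1[n:7][n:4][n:5](-c2ccc(Cl)cc2)[n:9]1>>C[C:1]#[N+:9][N-:5]c1ccc(Cl)cc1.[N:7]#[N:4]`. The step drawn here, read from left to right, is a loss of dinitrogen from a 2,5-disubstituted tetrazole to a nitrile imine. Two bonds break, C1-N7 and N5-N4, and N7 and N4 leave as a molecule of their own. The other fragment keeps the methyl group on C1 and the aryl group on N5. It is drawn with a triple bond between C1 and N9, a formal plus charge on N9 and a formal minus charge on N5.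

The saddle point and the minima on both sides were optimised at B3LYP-D3(BJ)/def2-SVP in the gas phase. Every other level here is a single point on those geometries. A chemist who picks a barrier out of a paper meets it at one level only. How high is this barrier, and how far does the number differ from level to level? And what do the two ends of the path come to?

Unless something else is named, an energy here is an electronic energy at B3LYP-D3(BJ)/def2-SVP in the gas phase, and a barrier is counted from the minimum at the reactant end of the path. For the saddle point itself, the calculation reaches a 38.7 kcal/mol barrier in electronic energy above the minimum at the reactant end of the path at B3LYP-D3(BJ)/def2-SVP in the gas phase. A single point with another method on those geometries brings a 49.3 kcal/mol barrier in electronic energy above the minimum at the reactant end of the path at ωB97X-D/def2-SVP//B3LYP-D3(BJ)/def2-SVP in the gas phase. A further single point, this time with a different basis set, comes out at a 45.8 kcal/mol barrier in electronic energy above the minimum at the reactant end of the path at ωB97X-D/6-311+G(d,p)//B3LYP-D3(BJ)/def2-SVP in the gas phase.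

Now the reaction energies, in the same order of levels. We begin with a reaction energy in electronic energy between the minima at the two ends of the path at B3LYP-D3(BJ)/def2-SVP in the gas phase that comes to 18.0 kcal/mol. The first single point gives a reaction energy in electronic energy between the minima at the two ends of the path at ωB97X-D/def2-SVP//B3LYP-D3(BJ)/def2-SVP in the gas phase that comes to 25.2 kcal/mol. The second single point returns a reaction energy in electronic energy between the minima at the two ends of the path at ωB97X-D/6-311+G(d,p)//B3LYP-D3(BJ)/def2-SVP in the gas phase that comes to 20.6 kcal/mol.

What remains is the gap between each single point and the level of the optimisation, again in the same order. Going from B3LYP-D3(BJ)/def2-SVP to ωB97X-D/def2-SVP//B3LYP-D3(BJ)/def2-SVP, in electronic energy in the gas phase, raises the barrier, counted from the minimum at the reactant end of the path, by 10.6 kcal/mol. In the same way, going from B3LYP-D3(BJ)/def2-SVP to ωB97X-D/6-311+G(d,p)//B3LYP-D3(BJ)/def2-SVP, in electronic energy in the gas phase, raises the barrier, counted from the minimum at the reactant end of the path, by 7.1 kcal/mol.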